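`C[Si](C)(C)[C:5]1=[C:3](C)[N:4](C)[C:10](=[O:6])[C:7]1=O>>C[Si](C)(C)[C:5](/[C:3](C)=[N:4]/C)=[C:7]=O.[C-:10]#[O+:6]`

`C[C:3]1=[C:5](C(F)(F)F)[C:7](=[O:2])[C:10](=[O:6])[N:4]1C>>C/[C:3]([C:5](C(F)(F)F)=[C:7]=[O:2])=[N:4]\C.[C-:10]#[O+:6]`

Each of the two reactions drawn here, read from left to right, is a loss of carbon monoxide from a pyrrole-2,3-dione to an imidoylketene.

The two reactants differ at one position: C5 bears a trimethylsilyl group in the trimethylsilyl member and a trifluoromethyl group in the trifluoromethyl member. Each reactant is a five-membered ring of one nitrogen and four carbon atoms. N4 carries a methyl group and is bonded to C3 and C10. C3 also carries a methyl group and is joined by a double bond to C5, and C5 is bonded to C7. C7 and C10 are adjacent carbonyl carbons, with O6 on C10. Two bonds break in each reaction, N4-C10 and C10-C7, and none forms. The ring opens, and C10 leaves with O6 as carbon monoxide. In the remaining chain, N4-C3 rises to a double bond, C5-C3 drops to a single bond and C7-C5 rises to a double bond; in the departing carbon monoxide, C10-O6 rises to a triple bond. The varied group thus stands on an atom that keeps all its neighbours, directly next to C7, one end of a breaking bond. The products are carbon monoxide and an imidoylketene, in which C7 is the central ketene carbon, C5 carries the varied group and C3 is the imine carbon.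

Gaps of 1.0 kcal/mol or less are left uncalled; the numbers compared are electronic energies at B3LYP-D3(BJ)/def2-SVP; no structure is optimised anew in the solvent model: the geometries are the gas-phase ones; the two barriers have the same kind of zero: the reactant at its lowest located minimum.

In the gas phase the calculation gives 46.2 kcal/mol for the trimethylsilyl member and 48.4 kcal/mol for the trifluoromethyl member; the trimethylsilyl member's is the lower by 2.2 kcal/mol.

The barriers in a conductor-like polarizable continuum model of toluene are 48.8 kcal/mol for the trimethylsilyl member and 52.2 kcal/mol for the trifluoromethyl member: the two lie 3.4 kcal/mol apart, and the trimethylsilyl member has the lower barrier.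

The barriers move by +2.6 kcal/mol for the trimethylsilyl member and by +3.8 kcal/mol for the trifluoromethyl member between the gas phase and the conductor-like model of toluene; with its sign, as the trifluoromethyl member's barrier less the trimethylsilyl member's, the gap reads +2.2 kcal/mol and then +3.4 kcal/mol: a move of 1.2 kcal/mol.

For the 218 pairs counted in this class, which 155 reactions make up, the median size of a barrier's move is 2.7 kcal/mol, that of a gap's move 0.3 kcal/mol; 0.8 kcal/mol or less is the move of eight gaps in ten; the order that is called in the gas phase, in 152 pairs, stands in the conductor-like model of toluene in 147, is turned round in none and is too close to call in 5; this pair is among those counted.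

Where a further pair of the class comes in, the estimate of the gap in the conductor-like model of toluene is the gap in the gas phase, to within 0.8 kcal/mol in eight cases of ten; a barrier by itself moves by 2.7 kcal/mol in the median, at least twice as far as a gap (0.3 kcal/mol); how true the continuum model is lies outside these numbers.

Here the gap moves by 1.2 kcal/mol, which is beyond the allowance of 0.8 kcal/mol; and the order stands: the lower barrier is the trimethylsilyl member's in the gas phase and in the conductor-like model of toluene.

How often such an estimate holds was counted on some computed cases of the class; for further cases it may hold less often.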